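`Cl[C:3]([CH:4]=[CH2:1])=[CH2:5].c1coc(C[CH:9]=[O:2])c1`

Let me look at what is drawn. Chlorine sits on C3 of the diene. C3 is double-bonded to the methylene end C5 and single-bonded to C4, and C4 is double-bonded to C1. In the other molecule, C9 is an aldehyde carbon double-bonded to O2, and a methylene group links C9 to a furan ring. The step as drawn: `Cl[C:3]([CH:4]=[CH2:1])=[CH2:5].c1coc(C[CH:9]=[O:2])c1>>Cl[C:3]1=[CH:4][CH2:1][C@@H:9](Cc2ccco2)[O:2][CH2:5]1`.

As drawn, from left to right, this step is a hetero-Diels-Alder reaction of a diene with a heterodienophile.

I read the bonds off the two sides. C1 meets C9, so C1-C9 forms. C5 meets O2, so C5-O2 forms. That closes a ring of six atoms: C1, C4, C3, C5, O2 and C9. Chlorine stays on C3. C4-C3 rises to a double bond. C1-C4 drops to a single bond, C3-C5 drops to a single bond, and C9-O2 drops to a single bond.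

Now what is open? How high is the barrier of this step? From where do I count it? What do other levels give on the same geometries? What does a solvent model do to the number?

Here the level is ωB97M-V/def2-TZVP//B3LYP-D3(BJ)/def2-SVP in the gas phase, energies are told in electronic energy and a barrier is measured from the separated molecules, save where something else is named. I commit to that count. The calculation gives a barrier that comes to 26.9 kcal/mol in electronic energy above the separated molecules at ωB97M-V/def2-TZVP//B3LYP-D3(BJ)/def2-SVP in the gas phase.

The two partners also form a complex, and that minimum is a second starting point. The same saddle point carries a barrier that comes to 30.6 kcal/mol in electronic energy above the complex of the two partners at ωB97M-V/def2-TZVP//B3LYP-D3(BJ)/def2-SVP in the gas phase.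

How far apart do the two zeros lie at the geometry's own level? Counted from the complex of the two partners the barrier in electronic energy at B3LYP-D3(BJ)/def2-SVP in the gas phase is 4.1 kcal/mol higher than counted from the separated molecules. The depth of the complex is no sharp number here: in a double-zeta basis close partners borrow each other's basis functions, and that lowers both the complex and the transition state by a few kcal/mol against the separated molecules.

Next I change the method. On the geometries optimised at B3LYP-D3(BJ)/def2-SVP, the saddle point's and those of the minima on both sides, the barrier in electronic energy above the separated molecules in the gas phase comes to 22.1 kcal/mol at B3LYP-D3(BJ)/def2-SVP, 23.3 kcal/mol at M06-2X/6-31G(d), 21.9 kcal/mol at PBE0-D3(BJ)/def2-TZVP and 26.9 kcal/mol at ωB97M-V/def2-TZVP.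

I take the shifts against the geometry's own level one at a time. Going from B3LYP-D3(BJ)/def2-SVP to M06-2X/6-31G(d)//B3LYP-D3(BJ)/def2-SVP, in electronic energy in the gas phase, raises the barrier, counted from the separated molecules, by 1.2 kcal/mol. Going from B3LYP-D3(BJ)/def2-SVP to PBE0-D3(BJ)/def2-TZVP//B3LYP-D3(BJ)/def2-SVP, in electronic energy in the gas phase, moves the barrier, counted from the separated molecules, by 0.2 kcal/mol: the two values count as about the same.

Solvent comes last, and I take the three continuum models one by one. Going from the gas phase to the SMD (solvation model based on density) continuum model of acetonitrile at B3LYP-D3(BJ)/def2-SVP, in electronic energy, moves the barrier, counted from the separated molecules, by 0.4 kcal/mol: the two values count as about the same. Going from the gas phase to a conductor-like polarizable continuum model of toluene at B3LYP-D3(BJ)/def2-SVP, in electronic energy, moves the barrier, counted from the separated molecules, by 0.5 kcal/mol: the two values count as about the same. Going from the gas phase to the SMD (solvation model based on density) continuum model of toluene at B3LYP-D3(BJ)/def2-SVP, in electronic energy, moves the barrier, counted from the separated molecules, by 0.2 kcal/mol: the two values count as about the same.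

Where does the step lead? I go to the product with its new ring.

The path ends with a reaction energy of -24.7 kcal/mol in electronic energy between the minima at the two ends of the path at B3LYP-D3(BJ)/def2-SVP in the gas phase.

The step delivers a reaction energy of -26.2 kcal/mol in electronic energy between the minima at the two ends of the path at ωB97M-V/def2-TZVP//B3LYP-D3(BJ)/def2-SVP in the gas phase. The path computed for this step runs through the exo saddle point.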